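I start with the drawing. The bromo member is `C/[N:4]=[CH:1]/[C:5](Br)=[CH:6]\[O:3][C:2](C)=O`. The nitro member is `C/[N:4]=[CH:1]/[C:5]([N+](=O)[O-])=[CH:6]\[O:3][C:2](C)=O`. I read the groups off. C2 is the carbonyl carbon of an ester group and carries a methyl group. O3 links C2 to C6. N4 carries a methyl group and stands double-bonded to C1. C1 and C6 both sit on C5. C5 carries the one group that differs: bromine in one member, a nitro group in the other.

Now the step itself, for the bromo member: `C/[N:4]=[CH:1]/[C:5](Br)=[CH:6]\[O:3][C:2](C)=O>>C[N:4](/[CH:1]=[C:5](/Br)[CH:6]=[O:3])[C:2](C)=O`. The nitro member is drawn the same way, with its own group on C5. N4-C2 forms. O3-C2 breaks. C2 moves from O3 to N4. The chain between them changes as drawn. N4-C1 drops to a single bond. C1-C5 rises to a double bond. C5-C6 drops to a single bond. C6-O3 rises to a double bond.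

Where does the change sit? C5 stands on neither of the bonds that form or break. It lies two bonds from N4 and two bonds from O3. I call that further off.

The forecaster pictured N4 taking on positive charge in the transition state while O3 would take up negative charge. The forecaster expected that negative charge to spread over O3, C6 and C5. It reasoned that a nitro group on C5 would stabilize this charge directly and that O3 would become a much better leaving group. It thought bromine would help far less. It also reasoned that the nitro group would make N4 a weaker nucleophile, but it judged this a partial offset. It concluded that the nitro member would have the lower barrier. It guessed a size for the gap as well.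

Energies first: unless something else is named, an energy here is an electronic energy at ωB97M-V/def2-TZVP on geometries from B3LYP-D3(BJ)/def2-SVP in the gas phase, and a barrier is counted from the reactant at its lowest located minimum. On the order of the two members, the blind forecast that the nitro member would have the lower barrier holds: the barrier in electronic energy above the reactant at its lowest located minimum at ωB97M-V/def2-TZVP//B3LYP-D3(BJ)/def2-SVP in the gas phase for the nitro member, 7.9 kcal/mol, is lower than that for the bromo member, 15.1 kcal/mol. Then the size of the gap: the blind forecast of 3.0 kcal/mol for the gap by which the nitro member would lie below the other, both barriers taken in electronic energy above the reactant at its lowest located minimum at ωB97M-V/def2-TZVP//B3LYP-D3(BJ)/def2-SVP in the gas phase, came out 4.2 kcal/mol too small. For the change on C5 itself, the barrier in electronic energy above the reactant at its lowest located minimum at ωB97M-V/def2-TZVP//B3LYP-D3(BJ)/def2-SVP in the gas phase of the bromo member lies 7.2 kcal/mol above that of the nitro member.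

Now I turn to the two transition states. I need one convention for that: charges are IAO charges and bond orders are Wiberg bond orders in the IAO basis, at B3LYP-D3(BJ)/def2-SVP. I ask about O3-C2, then N4-C2, in each member. The two members are about the same in the mean share of their change in bond order that the two forming and breaking bonds have made, the charge on N4, the charge on O3, the charge on C2 and the synchronicity, all at the transition state. The transition state is early in both members.

Now I go to where the step ends. The reaction energy in electronic energy between the separate, relaxed molecules of the two sides at ωB97M-V/def2-TZVP//B3LYP-D3(BJ)/def2-SVP in the gas phase for the nitro member, -11.0 kcal/mol, is lower than that for the bromo member, -5.8 kcal/mol.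

One check remains, at the level of the geometries. The barrier in electronic energy above the reactant at its lowest located minimum at B3LYP-D3(BJ)/def2-SVP in the gas phase for the nitro member, 5.0 kcal/mol, is lower than that for the bromo member, 12.5 kcal/mol.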